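`C[C:10](=[O:5])[C:7](c1ccco1)=[C:3]=[O:9].[CH:6]#[CH:2]`

Two bonds have to be made, O5-C6 and C3-C2, and no bond has to be broken outright, in the reaction `C[C:10](=[O:5])[C:7](c1ccco1)=[C:3]=[O:9].[CH:6]#[CH:2]>>C[c:10]1[o:5][cH:6][cH:2][c:3](=[O:9])[c:7]1-c1ccco1`. As drawn, from left to right, this step is a [4+2] cycloaddition of an alpha-oxoketene with an alkyne to a 4H-pyran-4-one. The oxoketene `C[C:10](=[O:5])[C:7](=[C:3]=[O:9])c1ccco1` is built on the chain O5, C10, C7, C3, O9. C10 is the carbonyl carbon of an acetyl group: it bears a methyl group, is doubly bonded to O5 and is singly bonded to C7. C7 bears a furan ring, attached through the ring carbon next to the furan oxygen, and is doubly bonded to C3. C3 is the central carbon of the ketene unit; its only neighbours are C7 and O9, and it is doubly bonded to each. The other molecule, `[CH:6]#[CH:2]`, is acetylene: C6 and C2 are joined by a triple bond, and each bears one hydrogen and no other substituent. The stretch O5, C10, C7, C3 supplies four atoms and the alkyne supplies two. O5 becomes bonded to C6, and C3 becomes bonded to C2. In the same step, O5-C10 drops to a single bond, C10-C7 rises to a double bond, C7-C3 drops to a single bond and C6-C2 drops to a double bond. O9 stays on C3 and is drawn doubly bonded on both sides of the arrow. What is new in the product `C[c:10]1[o:5][cH:6][cH:2][c:3](=[O:9])[c:7]1-c1ccco1` is a six-membered ring that contains O5 as its ring oxygen and C3 as its carbonyl carbon; C10 bears the methyl group, C7 the furan ring, and C6 and C2 one hydrogen each. Counted from the separated molecules; in this class two molecules meet at the saddle point; all at B3LYP-D3(BJ)/def2-SVP in the gas phase, the geometries and harmonic frequencies too. The energy that vibrations keep at absolute zero, the zero-point energy, differs between starting point and saddle point: that difference is added. The barrier goes from 17.5 kcal/mol in electronic energy to 18.6 kcal/mol with zero-point energy: by +1.1 kcal/mol. Four in five of 239 counted reactions of the class show a correction from +0.7 kcal/mol to +1.3 kcal/mol, median +1.0 kcal/mol. A margin of 0.3 kcal/mol around the electronic barrier plus 1.0 kcal/mol took in at least four in five of these reactions: keep it for a further reaction. 17.5 kcal/mol plus 1.0 kcal/mol makes 18.5 kcal/mol; computed: 18.6 kcal/mol; the gap, 0.1 kcal/mol, lies inside the margin.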